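The groups next to the metal come first, and the whole step sits here: `[Rh+2:4]<-1<-2<-3<-4(<-[n:3]5c(cc6ncccc6c5)-c5oc6c(/c([cH:5]5)=N/O)cccc6)([O:2]C(=[O:6])C)<-[c]5([c]4([c]1(C)[c-]2([c]35C)C)C)C>>[Rh+2:4]<-1<-2<-3<-4<-5(<-[O:2]=C(C)[OH:6])(<-[c]6(C)[c]4([c-]3(C)[c]2([c]16C)C)C)[c:5]1c(oc2c(/c1=N/O)cccc2)-c1cc2c(c[n:3]51)cccn2` Arrows in the drawing mark ligand atoms that lend electrons to the metal, and arrows from neighbouring carbons stand for one side-on hold. In the starting complex Rh4 carries pentamethylcyclopentadienyl and acetate, and N3 of the fused nitrogen ring holds the substrate on the metal. Acetate sits on Rh4 through O2, with O6 as its free carbonyl oxygen. At the start C5 is within reach of Rh4, a contact that is not drawn. As drawn, Rh4-C5 and H5-O6 form, and C5-H5 breaks. As drawn, the step is a metalation of an aromatic carbon by rhodium, with the proton passed to a bound carboxylate. The complex holds one positive charge overall, with no counterion. The source of the energies and coordinates is a neural network potential, OrbMol v2.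

The forecaster saw a note on the starting form, the drawing and the kind of step, and no number. It took the metal for a crowded, electron-rich centre, with N3 anchoring the substrate and O6 serving as an internal base on an acetate held through O2 alone. It reasoned that the contact between C5 and Rh4 had already paid part of the cost of bringing the carbon-hydrogen bond to the metal, which pointed to a lower barrier than from an open chelate. It judged the hydrogen on C5 moderately acidic, the vinylic carbon a good partner for a strong bond to rhodium, and the rigid fused framework only a little reluctant to twist into the new metallacycle, and with the cationic charge helping a polar, concerted transfer, it settled on a modest barrier. It pictured a fairly late saddle point, with the bond from Rh4 to C5 almost made and H5 shared about midway between C5 and O6. It then weighed the strong new metal-carbon bond against acetic acid, a weaker ligand than acetate, and against some ring strain, and called the step slightly downhill.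

Now the calculation, geometry first. At the end, C5 and N3 both sit on Rh4, closing a ring through the atoms between them, and the acid stays on the metal through O2. Rh4-C5 moves from 2.42 Å in the first minimum to 2.20 Å at the saddle and to 2.07 Å in the second minimum. The guess of 2.20 Å for Rh4-C5 in the transition state met the computed value. In the first minimum C5-H5 is 1.09 Å, at the transition state 1.31 Å. On C5-H5 at the saddle point the forecaster offered 1.38 Å, which is 0.07 Å too long. H5-O6 passes from 1.32 Å in the transition structure to 0.99 Å in the second minimum, and the angle C5-H5-O6 is 175° at the saddle point. Rh4-O2 is 2.06 Å in the first minimum, 2.11 Å at the transition state and 2.18 Å in the second minimum. The angle O2-Rh4-C5 measures 96° in the transition structure, and the angle N3-Rh4-C5 goes from 77° at the saddle point to 79° in the second minimum.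

OrbMol v2 imitates ωB97M-V/def2-TZVPD, and a small network trained at that level on similar steps corrected its electronic energies. One thing to keep straight in these notes: the barrier starts from the form with a free carboxylate arm, not from the chelate. Barriers count from the first minimum, as gas-phase electronic energy. The calculation puts a 6.6 kcal/mol barrier on this step. A single initial conformer underlies the barrier. The guess for the barrier, 12.5 kcal/mol, proved 5.9 kcal/mol too high. The end then faces a return barrier of 12.4 kcal/mol. The end lies 5.8 kcal/mol below the start. On the end minus the start the forecaster named -3.0 kcal/mol, which is 2.8 kcal/mol too high. Electronic energies include no zero-point energy, while a hydrogen moves in this step. Just this step of the cycle was calculated.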